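`[CH3:6][OH:9].COC[C:7](CC(C)C)=[O:1]>>[CH2:6]=[O:9].COC[C@H:7](CC(C)C)[OH:1]`

`[CH3:6][OH:9].COC[C:7](C(OC)OC)=[O:1]>>[CH2:6]=[O:9].COC[C@H:7](C(OC)OC)[OH:1]`

As drawn, from left to right, either reaction is an uncatalysed transfer of two hydrogens from an alcohol to a carbonyl group.

The one change between the two structures is the group on C7: an isobutyl group in the isobutyl member, a dimethoxymethyl group in the dimethoxymethyl member. The isobutyl group is bound to C7 through a methylene carbon, which is joined to a carbon bearing two methyl groups. The dimethoxymethyl group is bound to C7 through one carbon bearing two methoxy groups. Each ketone also has a methoxymethyl group on C7, and that part of the drawing is the same in both members. In the ketone, C7 is the carbonyl carbon and O1 is its oxygen. The partner in both reactions is methanol, with H6 on its carbon C6 and H9 on its oxygen O9. Two bonds form, H6-C7 and H9-O1, and two bonds break, H6-C6 and O9-H9. In the same step, C6-O9 rises to a double bond and C7-O1 drops to a single bond. The changed group sits directly on C7, the atom that gains H6. The products are formaldehyde, which holds C6 and O9, and a secondary alcohol in which C7 bears the former H6 and O1 bears the former H9. This alcohol is drawn with one configuration at C7.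

The two barriers have one kind of zero: the separated molecules; gaps of 1.0 kcal/mol or less are left uncalled; all barriers here are electronic energies from one level, B3LYP-D3(BJ)/def2-SVP; both media are asked on one set of geometries, optimised in the gas phase.

For the isobutyl member the barrier in the gas phase is 22.3 kcal/mol, for the dimethoxymethyl member it is 18.2 kcal/mol: the dimethoxymethyl member has the lower one, by 4.1 kcal/mol.

The barriers in a conductor-like polarizable continuum model of toluene are 23.7 kcal/mol for the isobutyl member and 19.9 kcal/mol for the dimethoxymethyl member; between the two lies a gap of 3.8 kcal/mol, the dimethoxymethyl member being the lower.

Set against the gas phase, the conductor-like model of toluene moves the isobutyl member's barrier by +1.4 kcal/mol and the dimethoxymethyl member's by +1.7 kcal/mol; with its sign, as the dimethoxymethyl member's barrier less the isobutyl member's, the gap reads -4.1 kcal/mol and then -3.8 kcal/mol: a move of 0.3 kcal/mol.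

Among 250 counted pairs that 226 reactions of the class form, the same change of medium moves a barrier by 1.4 kcal/mol in the median and a pair's gap by 0.2 kcal/mol, sizes without sign; eight of ten gaps move by 0.5 kcal/mol or less; counted over the 136 pairs whose gap is called in the gas phase: the same order in the conductor-like model of toluene in 121, the other order in none, too close to call in 15; this pair is one of those counted.

With a further pair of the class in view, take the gap in the gas phase as the estimate of the gap in the conductor-like model of toluene, usually to within 0.5 kcal/mol; the barriers themselves move at least twice as far: 1.4 kcal/mol in the median against 0.2 kcal/mol; none of these numbers says how accurate the continuum model is.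

Worked on this pair: a move of 0.3 kcal/mol, within the 0.5 kcal/mol that eight of ten keep; the dimethoxymethyl member has the lower barrier in the gas phase and in the conductor-like model of toluene alike: the order holds.

How often such an estimate holds was counted on some computed cases of the class; for further cases it may hold less often.

On the same geometries the more reliable ωB97M-V/def2-TZVP gives gas-phase barriers of 31.3 kcal/mol for the isobutyl member and 28.8 kcal/mol for the dimethoxymethyl member.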